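In `COC(=O)C[C:6](=[O:1])[SiH:4](C)C` the carbonyl carbon C6 bears three neighbours: the doubly bonded oxygen O1, the silicon Si4 and a methylene group. That methylene group links C6 to a methyl ester. Si4 carries two methyl groups and one hydrogen. The reaction as drawn is `COC(=O)C[C:6](=[O:1])[SiH:4](C)C>>COC(=O)C[C:6][O:1][SiH:4](C)C`. The step drawn here, read from left to right, is a 1,2-shift of silicon from carbon to oxygen in an acylsilane. Across the arrow, Si4-O1 forms and Si4-C6 breaks, while C6-O1 drops to a single bond. C6 ends up with two neighbours, O1 and the methylene carbon.

The forecaster reasoned that silicon would strongly prefer oxygen. It expected the new silicon-oxygen bond to return less than the conversion of the carbonyl into a divalent carbon would cost. The forecaster argued that the oxygen lone pair would donate into the empty p orbital at C6 and that this donation would keep the cost moderate. The forecaster expected the ester-bearing methylene to withdraw weakly through the sigma framework and to place the product slightly higher than in a plain alkyl analogue. The forecaster pictured a tight bridged arrangement of silicon, C6 and O1 at the transition state, with the carbonyl pi bond partly broken. It judged that this bridged geometry would be low-lying. It expected the barrier to stand only a little above the product.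

From here on, the level is ωB97M-V/def2-TZVP//B3LYP-D3(BJ)/def2-SVP in the gas phase and the energies are given in electronic energy, unless something else is named; a barrier is counted from the reactant at its lowest located minimum. The saddle point stands at a barrier of 31.5 kcal/mol in electronic energy above the reactant at its lowest located minimum at ωB97M-V/def2-TZVP//B3LYP-D3(BJ)/def2-SVP in the gas phase. The blind forecast of 31.0 kcal/mol for the barrier in electronic energy above the reactant at its lowest located minimum at ωB97M-V/def2-TZVP//B3LYP-D3(BJ)/def2-SVP in the gas phase came out 0.5 kcal/mol too low, which counts as a hit.

The first correction brings a barrier of 30.4 kcal/mol in electronic energy with zero-point energy above the reactant at its lowest located minimum at ωB97M-V/def2-TZVP//B3LYP-D3(BJ)/def2-SVP in the gas phase. The next one gives a barrier of 30.1 kcal/mol in enthalpy above the reactant at its lowest located minimum at ωB97M-V/def2-TZVP//B3LYP-D3(BJ)/def2-SVP in the gas phase. The free energy of activation is the difference in Gibbs free energy between the saddle point and the reactant, the quantity that transition state theory places in the exponent of the rate constant. For this step the calculation arrives at a barrier of 30.5 kcal/mol in free energy (harmonic, 1 atm) above the reactant at its lowest located minimum at ωB97M-V/def2-TZVP//B3LYP-D3(BJ)/def2-SVP in the gas phase. Going from electronic energy to free energy (harmonic, 1 atm) at B3LYP-D3(BJ)/def2-SVP in the gas phase moves the barrier, counted from the reactant at its lowest located minimum, by 1.0 kcal/mol, which counts as about the same. The treatment of the soft vibrations enters next, with a barrier of 30.6 kcal/mol in free energy (low modes after Grimme, 1 atm) above the reactant at its lowest located minimum at ωB97M-V/def2-TZVP//B3LYP-D3(BJ)/def2-SVP in the gas phase. The change of standard state then leaves a barrier of 30.5 kcal/mol in free energy (harmonic, 1 M) above the reactant at its lowest located minimum at ωB97M-V/def2-TZVP//B3LYP-D3(BJ)/def2-SVP in the gas phase and a barrier of 30.6 kcal/mol in free energy (low modes after Grimme, 1 M) above the reactant at its lowest located minimum at ωB97M-V/def2-TZVP//B3LYP-D3(BJ)/def2-SVP in the gas phase.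

The path ends with a reaction energy of 23.7 kcal/mol in electronic energy between the minima at the two ends of the path at ωB97M-V/def2-TZVP//B3LYP-D3(BJ)/def2-SVP in the gas phase. The same path carries a reaction energy of 29.9 kcal/mol in electronic energy between the minima at the two ends of the path at B3LYP-D3(BJ)/def2-SVP in the gas phase. The step closes with a reaction energy of 25.5 kcal/mol in electronic energy between the separate, relaxed molecules of the two sides at ωB97M-V/def2-TZVP//B3LYP-D3(BJ)/def2-SVP in the gas phase. The blind forecast of 22.0 kcal/mol for the reaction energy in electronic energy between the separate, relaxed molecules of the two sides at ωB97M-V/def2-TZVP//B3LYP-D3(BJ)/def2-SVP in the gas phase came out 3.5 kcal/mol too low.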